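A first look at the two structures should go to the ends that have to meet. The step as drawn is `N#CC[N:8]=[N+:2]=[N-:6].COC(OC)[C:7](C)=[CH2:4]>>COC(OC)[C@@:7]1(C)[N:6]=[N:2][N:8](CC#N)[CH2:4]1`.

As drawn, from left to right, this step is a 1,3-dipolar cycloaddition of an azide to an alkene. Partner A is `N#CC[N:8]=[N+:2]=[N-:6]`, which bears N2, N6 and N8, and partner B is `[CH2:4]=[C:7](C)C(OC)OC`, which bears C4 and C7.

What can be read off the drawing? N8 carries the cyanomethyl group, and N6 is the free end of the azide. C7 carries a methyl group and the dimethyl acetal group, while C4 is a methylene end with neither. N8-C4 forms and N6-C7 forms, and a ring of five atoms closes.

How should the two new bonds compare at the transition state? The forecaster reasoned that the methyl and acetal groups on C7 would hold N6-C7 back and leave it the longer bond. It expected N8-C4 at the unsubstituted methylene end to be the shorter one. The forecaster thought that the cyanomethyl azide and an alkene with only weak donors would make a modestly polarized pair, so the difference between the two lengths should be moderate.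

How high should the barrier be? The forecaster argued that the azide must bend and the alkene must pyramidalize before the new bonds pay back. It thought that a carbon as substituted as C7 and the lack of strong electronic activation would add to that cost. It reasoned that the climb should be counted from the complex of the two partners.

What should the transition state look like? The forecaster pictured both forming bonds still distant from their final lengths and the azide only partly bent. It concluded that the transition state should be early. It expected a strongly exothermic ring closure to go with that.

What does the saddle point itself show? The reacting atoms form a ring of five atoms there. The optimised structure has a single imaginary frequency of 382i cm-1, and the path has a single stage.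

How long is the bond at the methylene end? The calculation has an N8-C4 distance of 1.47 Å at the product end of the path and an N8-C4 distance of 2.17 Å at the transition state. The forecast of 2.15 Å for N8-C4 is 0.02 Å shorter than the calculated value and counts as a hit.

And the bond at C7, the carbon with the methyl and acetal groups? Here the optimised path has an N6-C7 distance of 1.50 Å at the product end of the path and an N6-C7 distance of 2.19 Å at the transition state. The forecast of 2.35 Å for N6-C7 is 0.16 Å longer than the calculated value. Set side by side, N8-C4 at the transition state, 2.17 Å, and N6-C7, 2.19 Å, are about the same. In the motion across the saddle point, N8-C4 makes up 47% of the stretching of the two forming bonds in the imaginary mode, and N6-C7 makes up 53% of the stretching of the two forming bonds in the imaginary mode.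

The charges are IAO charges and the bond orders are of Wiberg's kind, in the IAO basis, at B3LYP-D3(BJ)/def2-SVP. On that footing, how far have the forming bonds come? The transition state has N8-C4 with a bond order of 0.32 at the transition state and N6-C7 with a bond order of 0.31. N8-C4 has covered 33% of the way to its product bond order, and N6-C7 has covered 33% of the way to its product bond order. Among the bonds already present in the partners, the calculation has N8-N2 with a bond order of 1.39, N2-N6 with a bond order of 2.14 and C4-C7 with a bond order of 1.54. The two forming bonds come with a synchronicity of 1.00 at the transition state. The two forming bonds have made 33% of their change in bond order on average at the transition state. As for the look of the transition state, the blind forecast that the transition state would be early holds: this is an early transition state.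

Which charges do the atoms that meet carry? At N8 the path has a charge of -0.28 e on N8 at the reactant end of the path and a charge of -0.21 e on N8 at the transition state. At C4 it has a charge of -0.30 e on C4 at the reactant end of the path and a charge of -0.25 e on C4 at the transition state. At N6 there is a charge of -0.17 e on N6 at the reactant end of the path and a charge of -0.15 e on N6 at the transition state. At C7 there is a charge of 0.01 e on C7 at the reactant end of the path and a charge of 0.00 e on C7 at the transition state.

What does reaching this geometry cost, and what comes back? Energies enter here. The setting, unless another is named: electronic energy, PBE0-D3(BJ)/def2-TZVP//B3LYP-D3(BJ)/def2-SVP, the gas phase, with a barrier measured from the complex of the two partners. The electronic distortion energy of partner A at B3LYP-D3(BJ)/def2-SVP in the gas phase, 20.7 kcal/mol, is larger than that of partner B, 7.5 kcal/mol. Against that stands an electronic interaction energy of -18.8 kcal/mol between the two distorted partners at the transition state at B3LYP-D3(BJ)/def2-SVP in the gas phase. Over the whole step the calculation has a -27.2 kcal/mol reaction energy between the minima at the two ends of the path, in electronic energy at PBE0-D3(BJ)/def2-TZVP//B3LYP-D3(BJ)/def2-SVP in the gas phase.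

That leaves the climb itself, which comes in two figures. One is a 9.5 kcal/mol barrier above the separated molecules, in electronic energy at B3LYP-D3(BJ)/def2-SVP in the gas phase. The other is a 20.9 kcal/mol barrier above the complex of the two partners, in electronic energy at PBE0-D3(BJ)/def2-TZVP//B3LYP-D3(BJ)/def2-SVP in the gas phase. The blind forecast of 19.0 kcal/mol for the barrier in electronic energy above the complex of the two partners at PBE0-D3(BJ)/def2-TZVP//B3LYP-D3(BJ)/def2-SVP in the gas phase lies 1.9 kcal/mol under the calculated value and counts as a hit.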